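`N#Cc1ccc([N:2]=[N+:6]=[N-:7])cc1.C[C:4](CC#N)=[CH2:3]`

In the azide, N2 carries a benzene ring with a cyano group in the para position, and N7 is the terminal nitrogen, bonded to N6 alone. In the alkene, C3 is a bare methylene end, whereas C4 bears a methyl group and a cyanomethyl group. The reaction as drawn is `N#Cc1ccc([N:2]=[N+:6]=[N-:7])cc1.C[C:4](CC#N)=[CH2:3]>>C[C@@:4]1(CC#N)[N:7]=[N:6][N:2](c2ccc(C#N)cc2)[CH2:3]1`. As drawn, from left to right, this step is a 1,3-dipolar cycloaddition of an azide to an alkene. Two bonds form, N2-C3 and N7-C4, and the product contains a five-membered ring of N2, N6, N7, C4 and C3. In the same step, N2-N6 drops to a single bond and C3-C4 drops to a single bond.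

The saddle point, where the reacting atoms form a ring of five atoms, and the minima on both sides were optimised at B3LYP-D3(BJ)/def2-SVP. Every other level in this paragraph is a single point on those geometries. What barrier and what reaction energy does the geometry's own level give? How far do these numbers differ when the basis set changes, and how far when the functional changes?

The setting, unless another is named: electronic energy, B3LYP-D3(BJ)/def2-SVP, the gas phase, with a barrier measured from the separated molecules. The calculation finds a barrier that comes to 12.8 kcal/mol above the separated molecules, in electronic energy at B3LYP-D3(BJ)/def2-SVP in the gas phase. The step as a whole carries a reaction energy that comes to -30.0 kcal/mol between the separate, relaxed molecules of the two sides, in electronic energy at B3LYP-D3(BJ)/def2-SVP in the gas phase.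

Now the basis set changes and the functional stays. Single points on the same geometries yield a barrier that comes to 16.8 kcal/mol above the separated molecules, in electronic energy at B3LYP-D3(BJ)/def2-TZVP//B3LYP-D3(BJ)/def2-SVP in the gas phase. For the whole step there is a reaction energy that comes to -23.4 kcal/mol between the separate, relaxed molecules of the two sides, in electronic energy at B3LYP-D3(BJ)/def2-TZVP//B3LYP-D3(BJ)/def2-SVP in the gas phase. Going from B3LYP-D3(BJ)/def2-SVP to B3LYP-D3(BJ)/def2-TZVP//B3LYP-D3(BJ)/def2-SVP, in electronic energy in the gas phase, raises the barrier, counted from the separated molecules, by 4.0 kcal/mol.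

A second functional enters next, with two basis sets, taken one after the other. The saddle point then stands at a barrier that comes to 16.3 kcal/mol above the separated molecules, in electronic energy at M06-2X/6-31G(d)//B3LYP-D3(BJ)/def2-SVP in the gas phase. The step as a whole comes with a reaction energy that comes to -36.8 kcal/mol between the separate, relaxed molecules of the two sides, in electronic energy at M06-2X/6-31G(d)//B3LYP-D3(BJ)/def2-SVP in the gas phase. Going from B3LYP-D3(BJ)/def2-SVP to M06-2X/6-31G(d)//B3LYP-D3(BJ)/def2-SVP, in electronic energy in the gas phase, raises the barrier, counted from the separated molecules, by 3.5 kcal/mol. With the other basis set, single points on those geometries yield a barrier that comes to 21.9 kcal/mol above the separated molecules, in electronic energy at M06-2X/def2-TZVP//B3LYP-D3(BJ)/def2-SVP in the gas phase. Across the step there is a reaction energy that comes to -29.3 kcal/mol between the separate, relaxed molecules of the two sides, in electronic energy at M06-2X/def2-TZVP//B3LYP-D3(BJ)/def2-SVP in the gas phase. Going from B3LYP-D3(BJ)/def2-SVP to M06-2X/def2-TZVP//B3LYP-D3(BJ)/def2-SVP, in electronic energy in the gas phase, raises the barrier, counted from the separated molecules, by 9.1 kcal/mol.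

One further functional completes the series. Its single points on the same geometries yield a barrier that comes to 21.8 kcal/mol above the separated molecules, in electronic energy at ωB97X-D/def2-TZVP//B3LYP-D3(BJ)/def2-SVP in the gas phase. For the whole step it has a reaction energy that comes to -30.3 kcal/mol between the separate, relaxed molecules of the two sides, in electronic energy at ωB97X-D/def2-TZVP//B3LYP-D3(BJ)/def2-SVP in the gas phase. Going from B3LYP-D3(BJ)/def2-SVP to ωB97X-D/def2-TZVP//B3LYP-D3(BJ)/def2-SVP, in electronic energy in the gas phase, raises the barrier, counted from the separated molecules, by 9.0 kcal/mol.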